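Student: In this rearrangement, how do I follow the two bonds from start to finish, and where does the top of the climb lie?

Tutor: Begin with the ring of atoms in which the bonds change. Written out, the reaction is `COC(=O)C[C:8](=[CH2:5])[CH2:6][O:2][C:3](OC)=[CH2:7]>>COC(=O)C[C:8]([CH2:5][CH2:7][C:3](OC)=[O:2])=[CH2:6]`. Go round the reactant `COC(=O)C[C:8](=[CH2:5])[CH2:6][O:2][C:3](OC)=[CH2:7]` by its labels: C7 is doubly bonded to C3, C3 is singly bonded to O2, O2 to C6, C6 to C8, and C8 is doubly bonded to C5. That is a chain of six atoms with C7 and C5 at its ends. At the transition state the reacting atoms form a ring of six atoms, and its shape is a boat.

Now read the product `COC(=O)C[C:8]([CH2:5][CH2:7][C:3](OC)=[O:2])=[CH2:6]` against that chain. C7-C5 forms. O2-C6 breaks. C3-O2 rises to a double bond, and so a second ester group appears. C6-C8 rises to a double bond. C7-C3 drops to a single bond, and C8-C5 drops to a single bond. The methoxy group on C3 and the side chain on C8 that carries the other ester group are the same on both sides.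

The drawings leave three things open. Where on the path does the transition state lie? How high is it? Do C7-C5 and O2-C6 change together, or one after the other?

Two conventions are needed for the walk along the path. For the bonds, by bond order is meant the Wiberg bond order in the IAO basis, by charge the IAO charge. For the heights, energies are given in electronic energy at B3LYP-D3(BJ)/def2-SVP in the gas phase, unless something else is named, and a barrier is counted from the minimum at the reactant end of the path.

Start at the reactant end and look at the gap between the two methylene ends, C7 and C5, and at the link from O2 to C6. In the calculation, at 3% of the stretch of the path in which the bonds change the electronic energy at B3LYP-D3(BJ)/def2-SVP in the gas phase is 13.5 kcal/mol above the minimum at the reactant end of the path, with C7-C5 at 2.81 Å (bond order 0.03), O2-C6 at 1.49 Å (0.85).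

Next, look for the top. Along the computed path, the transition state comes at 35% of the stretch of the path in which the bonds change. The climb to it comes out as a barrier in electronic energy above the minimum at the reactant end of the path at B3LYP-D3(BJ)/def2-SVP in the gas phase that comes to 23.0 kcal/mol. On the same geometries, a second method gives a barrier in electronic energy above the minimum at the reactant end of the path at ωB97M-V/def2-TZVP//B3LYP-D3(BJ)/def2-SVP in the gas phase that comes to 27.9 kcal/mol.

Beyond the top, keep your eye on the same two distances and go to the product end. There, at 99% of the stretch of the path in which the bonds change the electronic energy at B3LYP-D3(BJ)/def2-SVP in the gas phase is 17.0 kcal/mol below the minimum at the reactant end of the path, with C7-C5 at 1.73 Å (bond order 0.91), O2-C6 at 2.42 Å (0.03).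

That leaves the question of the sequence. On this the calculation is plain: along the path C7-C5 lags behind O2-C6.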